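Six atoms make up the ring in which the bonds change, and the labelled structure `COc1ccc([C:1]2=[C:8](C)[CH2:5][S@@:6](=O)[O:3][CH2:2]2)cc1` carries them all. From C1 the ring runs through the methylene carbon C2 to O3, then to S6, which holds a further oxygen outside the ring, then through the methylene carbon C5 to C8, and a double bond between C8 and C1 closes it. C1 bears the methoxyphenyl group and C8 a methyl group, and both groups stay in place in the product. Two ring bonds break, C5-S6 and C2-O3. The whole event is drawn as `COc1ccc([C:1]2=[C:8](C)[CH2:5][S@@:6](=O)[O:3][CH2:2]2)cc1>>COc1ccc([C:1]([C:8](C)=[CH2:5])=[CH2:2])cc1.O=[S:6]=[O:3]`. On the right of that arrow stand two molecules: a four-carbon diene, with the chain C2, C1, C8, C5, and sulfur dioxide, which holds S6, O3 and the outer oxygen. Within the chain C5-C8 rises to a double bond, C1-C2 rises to a double bond, and C8-C1 drops to a single bond. O3-S6 rises to a double bond in the departing sulfur dioxide.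

Its stereoisomer `COc1ccc([C:1]2=[C:8](C)[CH2:5][S@:6](=O)[O:3][CH2:2]2)cc1` has the same atoms joined in the same way and differs in the drawn configuration at S6. The bonds that break are the same on both paths, and the paths go by their names: exo from `COc1ccc(C2=C(C)C[S@@](=O)OC2)cc1`, endo from `COc1ccc(C2=C(C)C[S@](=O)OC2)cc1`. These two structures are mirror images, and the hand drawn for each path is arbitrary: either enantiomer can take either path. At each transition state the reacting atoms form a ring of six atoms. Three things stay open. How long are the two breaking bonds at each saddle point? How high is each barrier? Which feature of the two saddle points goes with the barrier?

The exo path has a saddle point with C5-S6 at 2.31 Å and C2-O3 at 1.96 Å at the exo transition state. The endo path has one with C5-S6 at 2.21 Å and C2-O3 at 2.01 Å at the endo transition state. To say how far each bond has come takes a measure: bond orders are Wiberg bond orders in the IAO basis, at B3LYP-D3(BJ)/def2-SVP. Where do the two saddle points stand along their paths? The transition state is central in both paths. Bond by bond, how do the two paths compare in progress? The two paths are about the same in the share of its change in bond order that C5-S6 has made and the share of its change in bond order that C2-O3 has made, all at the transition state.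

With the geometries in hand, the energies come in: barriers are counted from the reactant at its lowest located minimum; unless something else is named they are given in electronic energy, in the gas phase, at ωB97M-V/def2-TZVP//B3LYP-D3(BJ)/def2-SVP. Both paths end at the same pair of molecules, `C=C(C)C(=C)c1ccc(OC)cc1` and `O=S=O`, and for that overall change, the reaction energy in electronic energy between the separate, relaxed molecules of the two sides at ωB97M-V/def2-TZVP//B3LYP-D3(BJ)/def2-SVP in the gas phase on the exo path, 10.8 kcal/mol, and that on the endo path, 10.8 kcal/mol, are about the same. The next question is the height of each barrier, and from the exo path to the endo path the barrier in electronic energy above the reactant at its lowest located minimum at ωB97M-V/def2-TZVP//B3LYP-D3(BJ)/def2-SVP in the gas phase goes down by 3.9 kcal/mol, from 26.9 kcal/mol to 23.0 kcal/mol. With both barriers in hand, the endo path is favoured over the exo path, of the paths computed. The geometry calculation carries its own pair of barriers, and the barrier in electronic energy above the reactant at its lowest located minimum at B3LYP-D3(BJ)/def2-SVP in the gas phase on the exo path, 21.2 kcal/mol, is higher than that on the endo path, 18.0 kcal/mol.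

Which distances separate the two saddle points? At the carbon-sulfur bond, C5-S6 at the exo transition state, 2.31 Å, is longer than that bond at the endo transition state, 2.21 Å. At the carbon-oxygen bond, C2-O3 at the exo transition state, 1.96 Å, is shorter than that bond at the endo transition state, 2.01 Å. Does the barrier go along with the C5-S6 distance at the transition state? In this pair the lower barrier in electronic energy above the reactant at its lowest located minimum at ωB97M-V/def2-TZVP//B3LYP-D3(BJ)/def2-SVP in the gas phase goes with the shorter C5-S6 distance at the transition state.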